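Notes to self on one saddle point and its several barriers. The reaction as drawn: `C[C:3]#[N+:5][CH2-:4].COC[CH:9]=[C:7](C)C>>COC[C@H:9]1[CH2:4][N:5]=[C:3](C)[C:7]1(C)C`. On the left, C3 carries a methyl group and is triply bonded to N5, which bears a formal positive charge. N5 is joined to C4, a methylene end with a formal negative charge. In the other molecule, C9 carries a methoxymethyl group and one hydrogen, C7 carries two methyl groups, and C7-C9 is drawn as a double bond. Two bonds form: C3-C7 and C4-C9. C7-C9 drops to a single bond, and C3-N5 drops to a double bond. The product is a five-membered ring. As drawn, from left to right, this step is a 1,3-dipolar cycloaddition of a nitrile ylide to an alkene.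

How high is the barrier of this step? In which kind of energy, and from which starting point?

A convention before any energy: here the level is ωB97M-V/def2-TZVP//B3LYP-D3(BJ)/def2-SVP in the gas phase, energies are told in electronic energy and a barrier is measured from the separated molecules, save where something else is named. The saddle point carries a 7.9 kcal/mol barrier above the separated molecules, in electronic energy at ωB97M-V/def2-TZVP//B3LYP-D3(BJ)/def2-SVP in the gas phase. Zero-point energy is the next term on the ladder. That rung brings a 9.0 kcal/mol barrier above the separated molecules, in electronic energy with zero-point energy at ωB97M-V/def2-TZVP//B3LYP-D3(BJ)/def2-SVP in the gas phase. Next comes an 8.5 kcal/mol barrier above the separated molecules, in enthalpy at ωB97M-V/def2-TZVP//B3LYP-D3(BJ)/def2-SVP in the gas phase.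

The free energy of activation is the difference in Gibbs free energy between the saddle point and the chosen starting state, and it is the quantity that enters the rate expression of transition state theory. For this step the calculation has a 21.8 kcal/mol barrier above the separated molecules, in free energy (harmonic, 1 atm) at ωB97M-V/def2-TZVP//B3LYP-D3(BJ)/def2-SVP in the gas phase. Two settings remain inside free energy: the treatment of low modes and the standard state. Changing the treatment of the low modes gives a 22.1 kcal/mol barrier above the separated molecules, in free energy (low modes after Grimme, 1 atm) at ωB97M-V/def2-TZVP//B3LYP-D3(BJ)/def2-SVP in the gas phase. Changing the standard state gives a 19.9 kcal/mol barrier above the separated molecules, in free energy (harmonic, 1 M) at ωB97M-V/def2-TZVP//B3LYP-D3(BJ)/def2-SVP in the gas phase. Both changes at once give a 20.2 kcal/mol barrier above the separated molecules, in free energy (low modes after Grimme, 1 M) at ωB97M-V/def2-TZVP//B3LYP-D3(BJ)/def2-SVP in the gas phase.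

Now the zero. With two partners, where does the count start: at the separated molecules, or at the complex that they form? Taking the second option, the calculation has an 11.0 kcal/mol barrier above the complex of the two partners, in electronic energy at ωB97M-V/def2-TZVP//B3LYP-D3(BJ)/def2-SVP in the gas phase. The free-energy figure from that zero is a 15.3 kcal/mol barrier above the complex of the two partners, in free energy (harmonic, 1 atm) at ωB97M-V/def2-TZVP//B3LYP-D3(BJ)/def2-SVP in the gas phase. How far apart do the two zeros lie? Counted from the complex of the two partners the barrier in electronic energy at B3LYP-D3(BJ)/def2-SVP in the gas phase is 4.8 kcal/mol higher than counted from the separated molecules. One caution: in a basis of this size each partner borrows the other's basis functions once the two are close, which lowers the complex and the transition state by a few kcal/mol against the separated molecules (basis-set superposition).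

Where does the step lead? The path has a reaction energy of -63.8 kcal/mol between the minima at the two ends of the path, in electronic energy at B3LYP-D3(BJ)/def2-SVP in the gas phase. The step has a reaction energy of -72.7 kcal/mol between the minima at the two ends of the path, in electronic energy at ωB97M-V/def2-TZVP//B3LYP-D3(BJ)/def2-SVP in the gas phase.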